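Six atoms make up the ring in which the bonds change, four from the diene and two from the alkene of the reaction `Br[C:1]([CH:3]=[CH2:7])=[CH2:4].COC(=O)[C:8](SC)=[CH2:2]>>COC(=O)[C@@:8]1(SC)[CH2:4][C:1](Br)=[CH:3][CH2:7][CH2:2]1`. The diene is an open chain of four carbons, C4, C1, C3 and C7, with methylene ends at C4 and C7, a bromine atom on the inner carbon C1 and a hydrogen on the inner carbon C3. The dienophile is an alkene with a methylene end at C2; its other alkene carbon, C8, bears a methylthio group and a methoxycarbonyl group. The transition state is endo, with the methoxycarbonyl group as the reference group on the dienophile. Two bonds form: C7-C2 joins a methylene end of the diene to the methylene end of the alkene, and C4-C8 joins the other diene end to the substituted alkene carbon. In the same step C1-C4 drops to a single bond, C7-C3 drops to a single bond, C2-C8 drops to a single bond, and C3-C1 rises to a double bond. The product has one new ring of six atoms, in which C8 bears the methylthio and methoxycarbonyl groups between its ring neighbours C2 and C4, and the bromine atom stands on the alkene carbon C1.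

For this reaction's class there is a card (a summary in numbers, counted over reactions of one class), made from 32 reactions that we computed ourselves; as drawn, each is a Diels-Alder reaction; all of them pair itaconic anhydride with a 1-substituted or 2-substituted open-chain diene, or a monosubstituted or 1,1-disubstituted alkene with a 2-substituted one; where a reaction has more than one path, the card counts the one that puts the dienophile's carbonyl group on its double bond endo (under the diene, towards its two inner carbons) and places the carbon that bears it 1,3 to the diene's substituted carbon on the new ring. The level is ωB97M-V/def2-TZVP//B3LYP-D3(BJ)/def2-SVP in the gas phase, the energies are electronic, and a barrier counts from the separated molecules. The barriers on the card centre on a median of 17.0 kcal/mol and, for eight of ten, stay between 14.7 kcal/mol and 19.2 kcal/mol. With each member left out in turn, the median of the others misses its barrier by 1.8 kcal/mol on the mean and comes within two kcal/mol for 59% of them. Made without this reaction, the estimate is 16.7 kcal/mol. The barrier that the calculation finds for this reaction is 20.0 kcal/mol. That lies over the upper end of the span of the card's middle eight tenths. The estimate came out 3.3 kcal/mol too low, a miss larger than the card's mean error of 1.8 kcal/mol. The two forming bonds go by length on the card: the shorter of each reaction with the shorter ones, the longer with the longer; at the saddle point, the shorter forming bond (C7-C2 here) spans 2.03 Å to 2.13 Å over the card's middle eight tenths, is estimated at 2.09 Å and calculated at 1.98 Å; the longer forming bond (C4-C8 here) spans 2.41 Å to 2.57 Å over the card's middle eight tenths, is estimated at 2.48 Å and calculated at 2.64 Å.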